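The ring of `COC(=O)[C:7]1=[C:8](C2OCCO2)[O:6][C:4](=[O:3])[C:5]1=[O:2]` is five-membered. Within it, the ring oxygen O6 is bonded to C8 and to the carbonyl carbon C4, which carries O3. C4 is bonded to a second carbonyl carbon, C5, which carries O2. C7 stands between C5 and C8 and bears the methyl ester group, while C8 bears a dioxolane ring and is joined to C7 by the ring's double bond. The step is drawn as `COC(=O)[C:7]1=[C:8](C2OCCO2)[O:6][C:4](=[O:3])[C:5]1=[O:2]>>COC(=O)[C:7]([C:8](C1OCCO1)=[O:6])=[C:5]=[O:2].[C-:4]#[O+:3]`. The step drawn here, read from left to right, is a loss of carbon monoxide from a furan-2,3-dione to an alpha-oxoketene. Reading across the arrow, O6-C4 and C4-C5 break, and C4 departs with O3 as carbon monoxide. In the open chain that remains, O6-C8 rises to a double bond, C5-C7 rises to a double bond, and C7-C8 drops to a single bond, while in the carbon monoxide C4-O3 rises to a triple bond.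

How high is the saddle point between these two ends, and how does that figure change with the kind of energy and with the level of theory? Energies are given in electronic energy at ωB97M-V/def2-TZVP//B3LYP-D3(BJ)/def2-SVP in the gas phase, unless something else is named, and a barrier is counted from the reactant at its lowest located minimum. On that footing, the step has a barrier in electronic energy above the reactant at its lowest located minimum at ωB97M-V/def2-TZVP//B3LYP-D3(BJ)/def2-SVP in the gas phase that comes to 27.1 kcal/mol. The next kind of energy brings in the zero point, and the calculation arrives at a barrier in electronic energy with zero-point energy above the reactant at its lowest located minimum at ωB97M-V/def2-TZVP//B3LYP-D3(BJ)/def2-SVP in the gas phase that comes to 24.4 kcal/mol. Enthalpy comes next, with a barrier in enthalpy above the reactant at its lowest located minimum at ωB97M-V/def2-TZVP//B3LYP-D3(BJ)/def2-SVP in the gas phase that comes to 25.0 kcal/mol. The free energy then appears as a barrier in free energy (harmonic, 1 atm) above the reactant at its lowest located minimum at ωB97M-V/def2-TZVP//B3LYP-D3(BJ)/def2-SVP in the gas phase that comes to 23.0 kcal/mol. A separate treatment of the low modes yields a barrier in free energy (low modes after Grimme, 1 atm) above the reactant at its lowest located minimum at ωB97M-V/def2-TZVP//B3LYP-D3(BJ)/def2-SVP in the gas phase that comes to 23.6 kcal/mol. The standard state of a dissolved species fixes the concentration to which its free energy refers, whereas the standard state of a gas fixes a pressure. On the molar standard state, the harmonic treatment stands at a barrier in free energy (harmonic, 1 M) above the reactant at its lowest located minimum at ωB97M-V/def2-TZVP//B3LYP-D3(BJ)/def2-SVP in the gas phase that comes to 23.0 kcal/mol. The low-mode treatment on that same standard state stands at a barrier in free energy (low modes after Grimme, 1 M) above the reactant at its lowest located minimum at ωB97M-V/def2-TZVP//B3LYP-D3(BJ)/def2-SVP in the gas phase that comes to 23.6 kcal/mol.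

The geometries can also stay as they are while the energy is evaluated anew. Side by side, the barrier in electronic energy above the reactant at its lowest located minimum in the gas phase, always with the saddle point and the minima on both sides as optimised at B3LYP-D3(BJ)/def2-SVP, comes to 27.4 kcal/mol at B3LYP-D3(BJ)/def2-SVP, 26.4 kcal/mol at M06-2X/6-311+G(d,p), 28.8 kcal/mol at ωB97X-D/6-311+G(d,p), 32.7 kcal/mol at ωB97X-D/def2-SVP and 27.1 kcal/mol at ωB97M-V/def2-TZVP. Seen from the level of the geometry, going from B3LYP-D3(BJ)/def2-SVP to ωB97X-D/6-311+G(d,p)//B3LYP-D3(BJ)/def2-SVP, in electronic energy in the gas phase, raises the barrier, counted from the reactant at its lowest located minimum, by 1.4 kcal/mol. In the same comparison, going from B3LYP-D3(BJ)/def2-SVP to ωB97X-D/def2-SVP//B3LYP-D3(BJ)/def2-SVP, in electronic energy in the gas phase, raises the barrier, counted from the reactant at its lowest located minimum, by 5.3 kcal/mol.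

The step closes with a reaction energy in electronic energy between the minima at the two ends of the path at B3LYP-D3(BJ)/def2-SVP in the gas phase that comes to 14.9 kcal/mol. It also has a reaction energy in electronic energy between the minima at the two ends of the path at ωB97M-V/def2-TZVP//B3LYP-D3(BJ)/def2-SVP in the gas phase that comes to 8.6 kcal/mol.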